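`Clc1cccc(/[C:1](=[CH:9]/[CH:2]=[CH2:8])[CH:4]=[CH2:5])c1`

To see which bonds have to be made and broken among C1, C2, C4, C5, C8 and C9, start from the drawing: `Clc1cccc(/[C:1](=[CH:9]/[CH:2]=[CH2:8])[CH:4]=[CH2:5])c1>>Clc1cccc([C:1]2=[CH:4][CH2:5][CH2:8][CH:2]=[CH:9]2)c1`. The step drawn here, read from left to right, is a 6 pi electrocyclic ring closure.

The molecule on the left is an open chain of six carbons carrying an aryl group. Read along the chain, the atoms run C5, C4, C1, C9, C2, C8. Its three double bonds are C4-C5, C9-C1 and C8-C2, and the single bonds C1-C4 and C2-C9 link them. On the C9-C1 double bond, the structure is drawn with C4 and C2 on the same side, and with the aryl group opposite C2. The molecule on the right is a cyclohexadiene, a ring of six carbons with two double bonds, and the aryl group is on C1.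

One bond has to be made. C8-C5 forms, joining the two methylene ends of the chain, and so the ring closes. No bond breaks outright. The remaining work is a shift of the double bonds along the chain. C4-C5 drops to a single bond, C9-C1 drops to a single bond, and C8-C2 drops to a single bond. C1-C4 rises to a double bond, and C2-C9 rises to a double bond. That takes the count of double bonds among these six carbons from three on the left to two on the right.

Now for what sits on the reacting atoms. C5 and C8 each carry two hydrogens on both sides of the arrow, and neither bears any other group. C4, C9 and C2 each carry one hydrogen. C1 is the one substituted carbon of the six. It bears a benzene ring with a chlorine atom meta to the point of attachment. Counted along the chain, that aryl group stands two bonds from C5 and three bonds from C8. The chlorine is on the benzene ring, and the bonds of that ring stay as drawn on both sides. In the product, the aryl group stands on C1, at one end of the C1-C4 double bond, and C9-C1 links the two double bonds of the ring.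

Energies are electronic, at B3LYP-D3(BJ)/def2-SVP in the gas phase, counted from the minimum at the reactant end of the path; how far a bond has come means the share made of its change in Wiberg bond order between the path's two ends. 19.4 kcal/mol is the barrier, -25.9 kcal/mol the reaction energy. At the saddle point C8-C5 measures 2.26 Å (bond order 0.42). The 174 steps of its class, computed alike, have a median of 40% for how far the forming bond has come at the saddle point, and eight of ten lie between 37% and 41%; here it is 41%: this step lies at the upper edge of that span, within a point of its end. Halved at the median of their reaction energies, -22.7 kcal/mol, these steps show a median of 41% at the saddle points of the more downhill half and of 39% in the other half: 2 points apart, the more downhill half the further along, but step by step the tie is weak (a correlation of -0.45 between reaction energy and progress; short of -0.50): in this class the two halves do not part clearly; this step is of the more downhill half. Beside two other classes computed alike, from the most downhill on, each with its median reaction energy and the median of how far the bonds have come at its saddle points: a 1,3-dipolar cycloaddition of an azimine to an alkyne, 158 steps: -51.5 kcal/mol, 30%; this step's class, 174 steps: -22.7 kcal/mol, 40%; a [1,5]-sigmatropic shift of a silyl group around a cyclopentadiene ring, 152 steps: +1.4 kcal/mol, 51%. In this step's class the bonds have come within 3 points of the class's median in eight of ten or more of the steps: so much to allow for on a next step of the class.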